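I look at the drawn step: `c1(C[N:1](Cc2ccc(cc2)C(=O)O)Cc2ccccc2)ccccc1.C[CH2:2][Br:4]>>c1(C[N+:1](Cc2ccc(C(O)=O)cc2)([CH2:2]C)Cc2ccccc2)ccccc1.[Br-:4]`. The forecaster thought of charge first. Two neutral partners would become an ion pair, and separating them should cost energy. As drawn, the step is an SN2 attack on an alkyl halide by a tertiary amine. I read the changes off the drawing: N1-C2 forms and C2-Br4 breaks.

I take the nitrogen next. The forecaster reasoned that the three benzyl-type arms on N1 would hold back the attack. The methyl group on C2 should hinder the approach from the back as well. The forecaster assumed that the para carboxylic acid would lower the donor power of N1 a little. Now the other side of the balance. The forecaster argued that the large rings could stabilise the developing charge. Bromide should also be a good leaving group with a weak carbon-halogen bond. The forecaster concluded that these effects would balance at one figure for the barrier.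

Now the geometry at the top. The forecaster reasoned that bromide would have to leave before the top, so C2-Br4 should be clearly stretched. The forecaster expected N1-C2 to stay longer than its final bond, because the arms on N1 should keep C2 from closer approach.

That is the forecast. I turn to the calculation.

Behind the energies and structures stands OrbMol v2 (a neural network potential). Gas-phase electronic energy is meant, counted from the partners' complex, except where stated.

How high is the climb? This step has a 34.3 kcal/mol barrier. The blind forecast of 24.0 kcal/mol for the barrier lies 10.3 kcal/mol under the calculated value. The path started from a single starting conformer.

Next I go to the two bonds, one at a time. GFN2-xTB yielded charges and Wiberg bond orders.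

I begin with the new bond between the nitrogen and the carbon. The computation gives N1-C2 with a bond order of 0.36 in the transition state. How long is this bond in each picture? The product side shows an N1-C2 length of 1.53 Å at the path's end, and the saddle point shows N1-C2 measuring 2.01 Å in the transition structure. The forecast of 2.08 Å for N1-C2 is 0.07 Å longer than the calculated value.

Now I take the bond to bromine. The optimised structure has C2-Br4 with a bond order of 0.51. And its length? The reactant side has C2-Br4 of length 1.96 Å at the path's start, and the saddle point has C2-Br4 at 2.56 Å at the saddle. The guess of 2.55 Å for C2-Br4 is 0.01 Å shorter than the calculated value. The potential aims to copy ωB97M-V in def2-TZVPD.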